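Look first, all of you, at what sits on the reacting atoms in the two structures, `COC/[C:6](C)=[S+:9]/[O-:3]` and `FC(F)(F)[C:4]#[CH:1]`. In the sulfur-bearing one, C6 carries a methyl group and a methoxymethyl group and is doubly bonded to S9, and S9 carries O3. The drawing puts a formal plus charge on S9 and a formal minus charge on O3. You can read this as a chain of three atoms: C6, S9, O3, with C6 at one end and O3 at the other. In the second structure, a triple bond joins C4 and C1. C4 bears the trifluoromethyl group, and C1 bears one hydrogen atom.

Where do these two units meet? Look at the product, `COC[C@@:6]1(C)[S:9][O:3][CH:1]=[C:4]1C(F)(F)F`. C6 is now bonded to C4, and O3 is bonded to C1. Two bonds form, C6-C4 and O3-C1, and each joins one end of the sulfur chain to one end of the triple bond. What happens to the bonds that were already there? C6-S9 drops to a single bond, and C4-C1 drops to a double bond. The formal charges on S9 and O3 are gone from the drawing.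

Now count around the ring of the product: C6, S9, O3, C1, C4, five atoms in all, with the double bond between C1 and C4. Has anything left or moved? No: the hydrogen atom stays on C1, the trifluoromethyl group stays on C4, and the methyl and methoxymethyl groups stay on C6. C6 now carries four different groups, and the drawing gives it a defined configuration. At the saddle point, the reacting atoms form a ring of five atoms. How high is that saddle point?

Each number in a solvent rests on single points at the gas-phase geometries, in electronic energy at B3LYP-D3(BJ)/def2-SVP, and is set against the gas phase; the barrier is counted from the complex of the two partners; up to 0.5 kcal/mol counts as about the same. For this step, the calculation finds a barrier of 18.0 kcal/mol in the gas phase. For acetonitrile, the conductor-like model raises the barrier by 0.8 kcal/mol; SMD raises it by 0.5 kcal/mol: the second counts as about the same as in the gas phase. For toluene, the conductor-like model raises the barrier by 0.5 kcal/mol; SMD raises it by 0.3 kcal/mol: both count as about the same as in the gas phase. Acetonitrile and toluene leave the barrier about where the other does, 0.3 kcal/mol apart, both in the conductor-like model. By charge is meant the IAO charge. The labelled atoms are C6, S9 and O3 of the sulfur-bearing structure and C4 and C1 of the triple bond; at them C6-C4 and O3-C1 form, C6-S9 drops to a single bond and C4-C1 drops to a double bond. The labelled atoms bear 0.39 e less charge, whatever its sign, at the transition state than at the reactant end of the path. Take 100 steps computed alike whose labelled atoms bear over 0.10 e less charge, signs aside, at the transition state: acetonitrile in the conductor-like model lowers the barrier in 31 of them, leaves it about the same in 36 and raises it in 33; this step is among the 33 with the higher barrier; in SMD acetonitrile leaves this step's barrier about the same. The def2-SVP basis is too small for the bonds of oxidised sulfur. With the geometries unchanged, a better level, ωB97M-V/def2-TZVP, gives this step a gas-phase barrier of 25.6 kcal/mol.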